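How high is the barrier for this step? Here it is: `[Pd:5]([C@@H:2](C(=O)OC)[CH2:4]c1cc2sc(nc2cc1OC)NC(c1nc(sc1)N=C(N)N)=O)(<-[C:6]1N(c2c(C)cccc2C)C=CN1c1c(C)cccc1C)[Cl:1]>>[PdH:5]<-1(<-[CH:2](=[CH:4]1c1c(OC)cc2c(c1)sc(n2)NC(=O)c1csc(n1)N=C(N)N)C(OC)=O)(<-[C:6]1N(C=CN1c1c(cccc1C)C)c1c(C)cccc1C)[Cl:1]`

What happens here is the loss of a beta hydrogen from a palladium alkyl to the metal. The chain on Pd5 runs from C2, which carries a methyl ester, to C4, which carries a methoxy benzothiazole whose amide leads on to a guanidinyl thiazole. The origin of both geometries and energies is the neural network potential OrbMol v2. An arrow in the drawing marks a ligand atom that lends electrons to the metal, and neighbouring carbons with arrows are held side-on as one unit. In the drawing Pd5-H4 forms while C4-H4 breaks; C4 joins Pd5 as part of the bound alkene. In the starting complex Pd5 holds a dixylyl imidazolylidene carbene and chloride. At the start H4 and C4 are held by Pd5 in an agostic contact that is not drawn. At the start C2 stands across Pd5 from C6, at the end the former H4 from Cl1, and no rearranged form was calculated. The earlier and later steps of the cycle were not computed.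

The forecaster had the kind of step, the drawing and a short note on the start, and no number. It reasoned that the agostic C4-H4 bond already sat stretched against Pd5, leaving only the last transfer of hydrogen to pay for, which argued for a small barrier. The strongly donating carbene opposite C2 seemed likely to weaken Pd5-C2 and help that carbon slip towards a side-on hold, while chloride, roughly opposite the agostic site, suited the incoming hydride and enriched the metal. The ester on C2 pulled the other way, strengthening the metal-carbon bond and making the alkene a poorer donor, which pointed to a somewhat uphill step and a slightly taller barrier. The aryl group on C4, helped by its methoxy group, offered support to positive charge at that benzylic carbon and eased the departure of hydrogen. Weighing all this, the forecaster settled on a modest barrier and, for a likely endothermic step, a late saddle point with Pd5-H4 almost a full bond and C4-H4 largely broken.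

Now the numbers. OrbMol v2 aims to copy ωB97M-V/def2-TZVPD, and a small network trained at this level on similar steps corrected its electronic energies. Zero-point energy is missing from the electronic energies, and a hydrogen moves in this step. Energies are gas-phase electronic energy, counted from the starting form, except where stated. The calculation gives a 3.0 kcal/mol barrier in electronic energy. One initial conformer underlies the barrier. The guess of 6.0 kcal/mol for the barrier in electronic energy turned out 3.0 kcal/mol too high. Alongside it stands a free energy barrier of 2.4 kcal/mol at 298 K and one atmosphere (low modes treated after Grimme). Thermal terms stem from the potential without the correction. The end lies at 0.3 kcal/mol in electronic energy against the start, which counts as level. In free energy at 298 K, end minus start is 0.7 kcal/mol. In one direction, forward or back, the barrier is near the error of the method.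

Then the geometry, starting from the hydrogen in transit. C4-H4 is 1.22 Å in the starting form and 1.67 Å at the top of the barrier. On C4-H4 at the transition state the forecaster named 1.50 Å, which is 0.17 Å too short. Pd5-H4 is 1.55 Å at the top of the barrier and 1.52 Å in the final form. The guess for Pd5-H4 in the transition state, 1.58 Å, lay 0.03 Å too long. The angle C4-H4-Pd5 passes from 88° at the top of the barrier to 70° in the final form. Next come the two carbons of the chain. In the starting form Pd5-C4 is 2.28 Å, at the top of the barrier 2.24 Å. Pd5-C2 is 2.04 Å in the starting form, 2.12 Å at the top of the barrier and 2.23 Å in the final form. In the starting form C2-C4 is 1.48 Å, at the top of the barrier 1.41 Å, in the final form 1.37 Å. The remaining ligands finish the picture around the metal. Pd5-Cl1 moves from 2.32 Å in the starting form to 2.37 Å at the top of the barrier and to 2.42 Å in the final form. Pd5-C6 passes from 2.06 Å in the starting form to 2.03 Å at the top of the barrier and to 1.98 Å in the final form. At the end the two groups on the bound alkene stand on one side of the double bond.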